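In `CS[C:7](=[S:1])[O:6][C@@H:9](C)[CH3:3]>>CS[C:7]([SH:1])=[O:6].C[CH:9]=[CH2:3]`, the secondary carbon C9 bears O6, a methyl group and the methyl carbon C3, while C7 bears a methylsulfanyl group beside the thiocarbonyl sulfur S1. The step drawn here, read from left to right, is a Chugaev elimination. The left side is one molecule, the dithiocarbonate ester `CS[C:7](=[S:1])[O:6][CH:9](C)[CH3:3]`, in which O6 links C7 to the isopropyl group. The right side is two molecules: propene, `[CH2:3]=[CH:9]C`, and `CS[C:7](=[O:6])[SH:1]`, a carbonyl compound whose S1 carries the former H3. The new bond is H3-S1, which forms between the thiocarbonyl sulfur and a hydrogen of the methyl carbon C3. Two bonds are gone: H3-C3 breaks, and C9-O6 breaks, which parts the isopropyl carbons from the ester oxygen. C7-S1 drops to a single bond. O6-C7 rises to a double bond, and C3-C9 rises to a double bond in propene. At the transition state the reacting atoms S1, C7, O6, C9, C3 and H3 form a ring of six atoms.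

Throughout this class one molecule becomes two; the level is B3LYP-D3(BJ)/def2-SVP in the gas phase, for geometries and harmonic frequencies too; the two reaction energies told here are taken between the separate, relaxed molecules of the two sides, as the product side's energy less the reactant side's; free energies are for ideal gases at 298.15 K, each species at 1 atm. The correction of this step is -17.7 kcal/mol: its reaction energy is 17.7 kcal/mol in electronic energy and 0.0 kcal/mol in free energy. -13.5 kcal/mol is the entropy term by itself: splitting one molecule into two trades vibration for translation and rotation; zero-point energy and thermal enthalpy make up the other -4.2 kcal/mol of the correction. Leaving the class aside and counting all 8,144 computed steps in which one molecule becomes two, none larger than 24 non-hydrogen atoms, the corrections centre on a median of -15.1 kcal/mol, with four in five between -17.1 kcal/mol and -13.3 kcal/mol; where no class is known, take 15.1 kcal/mol off the electronic reaction energy and keep a margin of 2.0 kcal/mol. The margin is too narrow for some kinds of splitting, though, which take off about 18 kcal/mol. -18.1 kcal/mol is the median correction of 152 counted steps of this one class; four in five of them lie from -19.3 kcal/mol to -17.2 kcal/mol; this step's own correction lies inside that range. With the class known, take 18.1 kcal/mol off a further step's electronic reaction energy to get the one in free energy, with a margin of 1.2 kcal/mol, that range's farthest reach from its median; a margin here is on the correction alone, not on the reaction energy's own accuracy. For this step the count of molecules alone leads to 2.6 kcal/mol, the calculation to 0.0 kcal/mol: a gap of 2.6 kcal/mol, outside the count's margin of 2.0 kcal/mol. With the class known, 17.7 kcal/mol less 18.1 kcal/mol comes to -0.4 kcal/mol, which leaves 0.4 kcal/mol to the computed 0.0 kcal/mol, inside the class's margin of 1.2 kcal/mol; the nearer estimate is the class's.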